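Look first at what the drawing shows: `Fc1c(F)c(F)c([N:8]=[N+:9]=[N-:1])c(F)c1F.C/[CH:6]=[CH:7]/C=O>>C[C@@H:6]1[N:1]=[N:9][N:8](c2c(F)c(F)c(F)c(F)c2F)[C@H:7]1C=O`. N8 carries the pentafluorophenyl ring, N1 is the terminal nitrogen of the azide, C6 bears a methyl group, and C7 bears the aldehyde group. The step drawn here, read from left to right, is a 1,3-dipolar cycloaddition of an azide to an alkene. Two bonds form, N8-C7 and N1-C6, and they close a ring of five atoms in the product. C7-C6 drops to a single bond, and N8-N9 drops to a single bond.

What can be argued from these structures before any energy is known? The forecaster reasoned that the pentafluorophenyl ring would drain electron density from the azide. An addition onto an already electron-poor alkene should then lose some charge-transfer stabilization. The forecaster expected the methyl group on C6 to work against the favourable polarization as well. The barrier should therefore be somewhat higher than for an unsubstituted aryl azide. For the reaction energy, the forecaster reasoned that two pi bonds would be traded for two new single bonds. It expected an exothermic step, moderated by the loss of conjugation in the aldehyde partner.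

A sceptic asks next what exactly is being counted, since one saddle point can carry several numbers. Throughout, unless the sentence names something else, read every energy as electronic energy at ωB97M-V/def2-TZVP on geometries from B3LYP-D3(BJ)/def2-SVP in the gas phase and every barrier as measured from the separated molecules. How high, then, is the pass? The calculation arrives at an 18.0 kcal/mol barrier above the separated molecules, in electronic energy at ωB97M-V/def2-TZVP//B3LYP-D3(BJ)/def2-SVP in the gas phase. The blind forecast of 22.5 kcal/mol for the barrier in electronic energy above the separated molecules at ωB97M-V/def2-TZVP//B3LYP-D3(BJ)/def2-SVP in the gas phase turned out 4.5 kcal/mol too high.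

Is the separated pair the only sensible start? The two partners can first settle into a complex, and that minimum is a starting point of its own. From it the same saddle point has a 24.5 kcal/mol barrier above the complex of the two partners, in electronic energy at ωB97M-V/def2-TZVP//B3LYP-D3(BJ)/def2-SVP in the gas phase. How far apart do the two zeros lie on the level of the geometries themselves? Counted from the complex of the two partners the barrier in electronic energy at B3LYP-D3(BJ)/def2-SVP in the gas phase is 9.0 kcal/mol higher than counted from the separated molecules. One caution: in a basis of this size each partner borrows the other's basis functions once the two are close, which lowers the complex and the transition state by a few kcal/mol against the separated molecules (basis-set superposition).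

Does the height stay put when the method changes and the geometries are kept? The barrier in electronic energy above the separated molecules in the gas phase, always with the saddle point and the minima on both sides as optimised at B3LYP-D3(BJ)/def2-SVP, comes to 11.6 kcal/mol at B3LYP-D3(BJ)/def2-SVP, 10.2 kcal/mol at B3LYP-D3(BJ)/6-31G(d), 16.8 kcal/mol at M06-2X/6-311+G(d,p), 11.5 kcal/mol at PBE0-D3(BJ)/def2-SVP and 18.0 kcal/mol at ωB97M-V/def2-TZVP. Each shift can be read against the level of the geometries. Set against B3LYP-D3(BJ)/def2-SVP, B3LYP-D3(BJ)/6-31G(d)//B3LYP-D3(BJ)/def2-SVP lowers the barrier, counted from the separated molecules, by 1.4 kcal/mol; both barriers are in electronic energy in the gas phase. Next, set against B3LYP-D3(BJ)/def2-SVP, M06-2X/6-311+G(d,p)//B3LYP-D3(BJ)/def2-SVP raises the barrier, counted from the separated molecules, by 5.2 kcal/mol; both barriers are in electronic energy in the gas phase. Finally, set against B3LYP-D3(BJ)/def2-SVP, PBE0-D3(BJ)/def2-SVP//B3LYP-D3(BJ)/def2-SVP moves the barrier, counted from the separated molecules, by 0.1 kcal/mol: the two values count as about the same; both barriers are in electronic energy in the gas phase.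

What does a surrounding continuum do to the count? Going from the gas phase to a conductor-like polarizable continuum model of acetonitrile at B3LYP-D3(BJ)/def2-SVP, in electronic energy, raises the barrier, counted from the separated molecules, by 2.1 kcal/mol, while going from the gas phase to the SMD (solvation model based on density) continuum model of acetonitrile at B3LYP-D3(BJ)/def2-SVP, in electronic energy, moves the barrier, counted from the separated molecules, by 0.7 kcal/mol: the two values count as about the same. For the second solvent, going from the gas phase to a conductor-like polarizable continuum model of toluene at B3LYP-D3(BJ)/def2-SVP, in electronic energy, raises the barrier, counted from the separated molecules, by 1.2 kcal/mol, while going from the gas phase to the SMD (solvation model based on density) continuum model of toluene at B3LYP-D3(BJ)/def2-SVP, in electronic energy, moves the barrier, counted from the separated molecules, by 0.3 kcal/mol: the two values count as about the same.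

Where does the step lead? The step has a -26.2 kcal/mol reaction energy between the separate, relaxed molecules of the two sides, in electronic energy at ωB97M-V/def2-TZVP//B3LYP-D3(BJ)/def2-SVP in the gas phase. The blind forecast of -30.0 kcal/mol for the reaction energy in electronic energy between the separate, relaxed molecules of the two sides at ωB97M-V/def2-TZVP//B3LYP-D3(BJ)/def2-SVP in the gas phase turned out 3.8 kcal/mol too low. The path has a -19.1 kcal/mol reaction energy between the minima at the two ends of the path, in electronic energy at ωB97M-V/def2-TZVP//B3LYP-D3(BJ)/def2-SVP in the gas phase. The same path has a -12.4 kcal/mol reaction energy between the minima at the two ends of the path, in electronic energy at B3LYP-D3(BJ)/def2-SVP in the gas phase.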